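The forecaster could see the structures and the bonds that change. No number of the calculation was open to it. The step as drawn is `Br[C:8]([CH:6]=[CH2:2])=[CH2:7].C/[N:1]=[CH:4]/c1ccoc1>>C[N:1]1[CH2:2][CH:6]=[C:8](Br)[CH2:7][C@H:4]1c1ccoc1`. The step drawn here, read from left to right, is a hetero-Diels-Alder reaction of a diene with a heterodienophile. Partner A is `[CH2:2]=[CH:6][C:8](=[CH2:7])Br`, which bears C2, C6, C7 and C8, and partner B is `C/[N:1]=[CH:4]/c1ccoc1`, which bears N1 and C4. Bromine stands on C8, the furan ring on C4 and a methyl group on N1. The two new bonds, C7-C4 and C2-N1, close a six-membered ring. C8-C6 rises to a double bond, while C7-C8, C6-C2 and C4-N1 each drop to a single bond.

How high should the barrier be? The forecaster reasoned that an imine should be a weaker dienophile than an activated alkene in a neutral and uncatalysed setting. It thought that the nitrogen lone pair and the furan ring on C4 would not lower the acceptor orbital of partner B by enough to help. It judged that the bromine on partner A should give no great help either. The forecaster concluded that the barrier should stand above that of a plain hydrocarbon case.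

Which forming bond should be the shorter at the transition state? The forecaster reasoned that C4 should be the more electrophilic end of the imine. It thought that the neighbouring bromine-bearing carbon should stabilise a developing partial charge on C7. The forecaster argued that nitrogen should be a less willing partner, with its lone pair and its methyl group. It expected C7-C4 to be the shorter of the two forming bonds, and it expected C2-N1 to stay longer.

Where should the transition state stand on the way from reactants to product? The forecaster concluded that it would be central.

Now the calculation, and the height of the climb. The setting, unless another is named: electronic energy with zero-point energy, B3LYP-D3(BJ)/def2-TZVP//B3LYP-D3(BJ)/def2-SVP, the gas phase, with a barrier measured from the separated molecules. The transition state computed for this step is the endo one. Taken apart by partner, the 22.7 kcal/mol of electronic energy to distort partner A, the 6.5 kcal/mol of electronic energy to distort partner B and the electronic interaction energy of -14.1 kcal/mol between them add up to the barrier of 15.1 kcal/mol in electronic energy above the separated molecules at B3LYP-D3(BJ)/def2-SVP in the gas phase. For the climb in its final form, the calculation arrives at a barrier that comes to 21.1 kcal/mol above the separated molecules, in electronic energy with zero-point energy at B3LYP-D3(BJ)/def2-TZVP//B3LYP-D3(BJ)/def2-SVP in the gas phase. The blind forecast of 24.0 kcal/mol for the barrier in electronic energy with zero-point energy above the separated molecules at B3LYP-D3(BJ)/def2-TZVP//B3LYP-D3(BJ)/def2-SVP in the gas phase was 2.9 kcal/mol too high.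

What does the whole step come to once the ring is closed? The computed balance is a -19.4 kcal/mol reaction energy between the separate, relaxed molecules of the two sides, in electronic energy with zero-point energy at B3LYP-D3(BJ)/def2-TZVP//B3LYP-D3(BJ)/def2-SVP in the gas phase.

Next, the geometry of the two forming bonds. The finished ring has C7-C4 at 1.55 Å at the product end of the path and C2-N1 at 1.46 Å. The optimised saddle point, which has a single imaginary frequency of 413i cm-1, shows C7-C4 at 2.79 Å at the transition state. The forecast of 2.15 Å for C7-C4 was 0.64 Å too short. The second forming bond appears there as C2-N1 at 1.80 Å. The forecast of 2.55 Å for C2-N1 was 0.75 Å too long. The motion across the saddle point can be divided between these two bonds as well. Of the stretching of the two forming bonds in the imaginary mode, C7-C4 makes up 6%. Of the stretching of the two forming bonds in the imaginary mode, C2-N1 makes up 94%.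

Two further measures come in here. By bond order is meant the Wiberg bond order in the IAO basis, by charge the IAO charge, at B3LYP-D3(BJ)/def2-SVP. Between the two molecules, partner A has taken up 0.13 e of charge at the transition state, and partner B has given up 0.13 e of charge at the transition state.

How far have the two forming bonds come on the way to the ring? C7-C4 has made 14% of its change in bond order at the transition state, and C2-N1 has made 59% of its change in bond order. On average the two forming bonds stand at 36% of their change in bond order. The blind forecast that the transition state would be central does not hold: this is an early transition state. For steps of this kind the more reliable ωB97M-V/def2-TZVP puts the reaction energy about 8 kcal/mol lower than B3LYP-D3(BJ)/def2-TZVP does, which would make it about -27 kcal/mol with zero-point energy for this step.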